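The reaction as drawn is `C[CH:3](C)[CH2:1][C:4](=O)C=O>>C[C:3](C)=[CH2:1].O=C[CH:4]=O`: two methyl groups and a hydrogen, H3, sit on C3, the methylene carbon C1 stands next to it, and C4, the other neighbour of C1, is a ketone carbon that also bears a formyl group. A carbon-hydrogen bond forms, a carbon-carbon bond breaks, a carbon-hydrogen bond breaks and a carbon-carbon single bond becomes a double bond: this pattern the step shares with the other members of its class, steps that start from one molecule, all from two public data sets, all recomputed alike. Of a structure only the changing bonds, and which of them have an atom in common, decide on membership; 10 non-hydrogen atoms is the largest member's size. The reactant is a single open-chain molecule, an alpha-keto aldehyde with an isobutyl group on its ketone carbon. Its two carbonyl groups sit side by side at one end of the chain, with C4 as the inner one. C3, the branch carbon of the isobutyl group, holds the hydrogen that moves, and C1 links it to C4, which receives that hydrogen. C3-H3 breaks and C4-H3 forms in the same step, and C1-C4 breaks, which parts the molecule in two. At the saddle point the reacting atoms C1, C3, C4 and H3 form a ring of four atoms. Two molecules result: isobutene, with a new double bond C3-C1 that leaves C1 a methylene end, and glyoxal, in which C4 bears the former H3 in the place of C1 and is now a second formyl carbon. Gas phase, electronic energies, barriers from the minimum at the reactant end of the path; the geometries come from B3LYP-D3(BJ)/def2-SVP. Between M06-2X/def2-TZVP and ωB97M-V/def2-TZVP this step's barrier moves by +0.4 kcal/mol: from 66.9 kcal/mol to 67.3 kcal/mol. Of its class 309 steps are computed alike: for them that move has a median of +0.2 kcal/mol, and eight of ten lie between -1.6 kcal/mol and +1.3 kcal/mol: this step lies inside that span. The class's median move is small, +0.2 kcal/mol, so it is the allowance that counts; for a next step of this class computed alike, add the class's median to its barrier at M06-2X/def2-TZVP and allow 1.8 kcal/mol either way for the barrier at ωB97M-V/def2-TZVP: of the steps counted, eight of ten or more bear that out. Taken as it is, this step's barrier at M06-2X/def2-TZVP misses the one at ωB97M-V/def2-TZVP by 0.4 kcal/mol; the class's median added gives a sum of 67.1 kcal/mol, 0.2 kcal/mol away: within the allowance. This step is itself among the 309 steps counted.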